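Start with the groups on the reacting atoms in `Clc1ccc(/[CH:5]=[S+:9]/[O-:2])cc1.C[C:4]#[C:3]Br>>C[C:4]1=[C:3](Br)[O:2][S:9][C@@H:5]1c1ccc(Cl)cc1`. C5 bears one hydrogen and a para-chlorophenyl ring, and it is double-bonded to S9. S9 carries a formal positive charge and O2, bonded to S9, a formal negative one. In the other partner a triple bond joins C3, which bears the bromine, to C4, which bears the methyl group. Two bonds form, C5-C4 and O2-C3. C5-S9 drops to a single bond, C3 and C4 end up doubly bonded, and C5 becomes a stereocentre with the aryl ring still on it. The product is a five-membered ring of three carbons, one oxygen and one sulfur.

The step drawn here, read from left to right, is a 1,3-dipolar cycloaddition of a sulfine (a thiocarbonyl oxide) to an alkyne.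

From these structures the forecaster reasoned that the para-chlorophenyl group would conjugate with the dipole and stabilise the reactant, which would raise the barrier slightly. It thought the alkyne would be a stiff, poorly polarizable partner. The forecaster judged sulfines to be moderate dipoles. For the overall energy, the forecaster reasoned that two new sigma bonds would replace one alkyne pi bond and the weak carbon-sulfur pi bond. It expected the fragile sulfur-oxygen single bond and the enol-ether-like carbon-oxygen bond in the ring to trim the energy released.

So how high is the climb? The level is ωB97M-V/def2-TZVP//B3LYP-D3(BJ)/def2-SVP in the gas phase and the energies are given in electronic energy, unless something else is named; a barrier is counted from the separated molecules. The calculation gives a 20.9 kcal/mol barrier in electronic energy above the separated molecules at ωB97M-V/def2-TZVP//B3LYP-D3(BJ)/def2-SVP in the gas phase. On this height, the blind forecast of 21.0 kcal/mol for the barrier in electronic energy above the separated molecules at ωB97M-V/def2-TZVP//B3LYP-D3(BJ)/def2-SVP in the gas phase was 0.1 kcal/mol too high, which counts as a hit.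

That is one number for the saddle point, and the same structure carries several. Start the count at the complex of the two partners and the path shows a 24.5 kcal/mol barrier in electronic energy above the complex of the two partners at ωB97M-V/def2-TZVP//B3LYP-D3(BJ)/def2-SVP in the gas phase. Counted from the complex of the two partners the barrier in electronic energy at B3LYP-D3(BJ)/def2-SVP in the gas phase is 5.5 kcal/mol higher than counted from the separated molecules. Keep basis-set superposition in mind: with a double-zeta basis, partners that sit close use each other's basis functions, so the complex and the saddle point both come out a few kcal/mol too low relative to the separated molecules.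

Next, the same geometries at other levels. The barrier in electronic energy above the separated molecules in the gas phase, always with the saddle point and the minima on both sides as optimised at B3LYP-D3(BJ)/def2-SVP, comes to 11.6 kcal/mol at B3LYP-D3(BJ)/def2-SVP, 20.5 kcal/mol at B3LYP/6-31G(d), 22.2 kcal/mol at M06-2X/def2-TZVP, 11.6 kcal/mol at PBE0-D3(BJ)/def2-SVP and 20.9 kcal/mol at ωB97M-V/def2-TZVP. Each comparison now starts from the level of the geometry. First, in electronic energy in the gas phase, the change from B3LYP-D3(BJ)/def2-SVP to B3LYP/6-31G(d)//B3LYP-D3(BJ)/def2-SVP raises the barrier, counted from the separated molecules, by 8.9 kcal/mol. Next, in electronic energy in the gas phase, the change from B3LYP-D3(BJ)/def2-SVP to M06-2X/def2-TZVP//B3LYP-D3(BJ)/def2-SVP raises the barrier, counted from the separated molecules, by 10.6 kcal/mol. Then in electronic energy in the gas phase, the change from B3LYP-D3(BJ)/def2-SVP to PBE0-D3(BJ)/def2-SVP//B3LYP-D3(BJ)/def2-SVP moves the barrier, counted from the separated molecules, by 0.0 kcal/mol, which counts as about the same.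

Solvent models come last, two media with two models each. Going from the gas phase to a conductor-like polarizable continuum model of acetonitrile at B3LYP-D3(BJ)/def2-SVP, in electronic energy, raises the barrier, counted from the separated molecules, by 2.1 kcal/mol, and going from the gas phase to the SMD (solvation model based on density) continuum model of acetonitrile at B3LYP-D3(BJ)/def2-SVP, in electronic energy, raises the barrier, counted from the separated molecules, by 1.6 kcal/mol. For the other medium, going from the gas phase to a conductor-like polarizable continuum model of toluene at B3LYP-D3(BJ)/def2-SVP, in electronic energy, raises the barrier, counted from the separated molecules, by 1.2 kcal/mol, and going from the gas phase to the SMD (solvation model based on density) continuum model of toluene at B3LYP-D3(BJ)/def2-SVP, in electronic energy, raises the barrier, counted from the separated molecules, by 1.4 kcal/mol.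

Where does the step lead? The step has a reaction energy of -55.2 kcal/mol in electronic energy between the separate, relaxed molecules of the two sides at ωB97M-V/def2-TZVP//B3LYP-D3(BJ)/def2-SVP in the gas phase. The blind forecast of -32.0 kcal/mol for the reaction energy in electronic energy between the separate, relaxed molecules of the two sides at ωB97M-V/def2-TZVP//B3LYP-D3(BJ)/def2-SVP in the gas phase was 23.2 kcal/mol too high. The path has a reaction energy of -51.6 kcal/mol in electronic energy between the minima at the two ends of the path at ωB97M-V/def2-TZVP//B3LYP-D3(BJ)/def2-SVP in the gas phase. The same path has a reaction energy of -58.1 kcal/mol in electronic energy between the minima at the two ends of the path at B3LYP-D3(BJ)/def2-SVP in the gas phase.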